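What do the drawn structures say before any energy is asked for? The diene `[CH2:1]=[CH:4]/[CH:9]=[CH:6]\C#N` carries a cyano group on its terminal carbon C6, while its other terminus C1 is an unsubstituted methylene end. The dienophile `O=C/[CH:2]=[CH:5]/Cl` has an aldehyde group on C2 and a chlorine on C5. The bonds C1-C5 and C6-C2 form and close a cyclohexene. In it C4-C9 rises to a double bond, while C1-C4, C9-C6 and C2-C5 drop to single bonds. The reacting atoms form a ring of six atoms at the exo transition state.

How high should the climb be? The forecaster reasoned that the cyano group would pull electron density out of the diene. It reasoned that the dienophile would already be poor in electrons through its aldehyde and chlorine, so that the helpful interaction between the partners would be weak. The cis placement of the cyano group was expected to make the reactive shape of the diene costly. For the reaction energy the forecaster argued that turning two pi bonds into two sigma bonds would release much energy, but that the lost conjugation of cyano and aldehyde groups should moderate it.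

A number needs its convention: the level is ωB97M-V/def2-TZVP//B3LYP-D3(BJ)/def2-SVP in the gas phase and the energies are given in electronic energy, unless something else is named; a barrier is counted from the separated molecules. The saddle point then stands at a barrier in electronic energy above the separated molecules at ωB97M-V/def2-TZVP//B3LYP-D3(BJ)/def2-SVP in the gas phase that comes to 25.8 kcal/mol. On the barrier, the blind forecast of 24.0 kcal/mol for the barrier in electronic energy above the separated molecules at ωB97M-V/def2-TZVP//B3LYP-D3(BJ)/def2-SVP in the gas phase lies 1.8 kcal/mol under the calculated value and counts as a hit. The blind forecast of -31.0 kcal/mol for the reaction energy in electronic energy between the separate, relaxed molecules of the two sides at ωB97M-V/def2-TZVP//B3LYP-D3(BJ)/def2-SVP in the gas phase lies 11.7 kcal/mol over the calculated value.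

Which kind of energy is meant? With vibrations included, going from electronic energy to electronic energy with zero-point energy at B3LYP-D3(BJ)/def2-SVP in the gas phase raises the barrier, counted from the separated molecules, by 1.5 kcal/mol. For the next kind, going from electronic energy to enthalpy at B3LYP-D3(BJ)/def2-SVP in the gas phase moves the barrier, counted from the separated molecules, by 0.7 kcal/mol, which counts as about the same. In the step after that, going from electronic energy to free energy (harmonic, 1 atm) at B3LYP-D3(BJ)/def2-SVP in the gas phase raises the barrier, counted from the separated molecules, by 14.9 kcal/mol. What about soft vibrations? In the treatment after Grimme each vibration's entropy lies between that of a harmonic oscillator and that of a free rotor, the softer the vibration the closer to the rotor, while zero-point energy and enthalpy stay harmonic. Treated this way, the calculation yields a barrier in free energy (low modes after Grimme, 1 atm) above the separated molecules at ωB97M-V/def2-TZVP//B3LYP-D3(BJ)/def2-SVP in the gas phase that comes to 41.2 kcal/mol. Changing the standard state leads to a barrier in free energy (low modes after Grimme, 1 M) above the separated molecules at ωB97M-V/def2-TZVP//B3LYP-D3(BJ)/def2-SVP in the gas phase that comes to 39.3 kcal/mol.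

From where is the count taken? The two partners can form a complex, and from it one finds a barrier in electronic energy above the complex of the two partners at ωB97M-V/def2-TZVP//B3LYP-D3(BJ)/def2-SVP in the gas phase that comes to 27.0 kcal/mol. How far apart do the two zeros lie at the level of the geometry? There, counted from the complex of the two partners the barrier in electronic energy at B3LYP-D3(BJ)/def2-SVP in the gas phase is 3.6 kcal/mol higher than counted from the separated molecules. Keep basis-set superposition in mind: with a double-zeta basis, partners that sit close use each other's basis functions, so the complex and the saddle point both come out a few kcal/mol too low relative to the separated molecules.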